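Student: How far does the barrier of this step differ from one level of theory to the next?

Tutor: Read the bonds that have to be made and broken off the reaction as drawn: `C[C:5]([C-:4](C#N)[N+:8](c1ccc(Cl)cc1)=[CH2:2])=[O:1]>>C[C:5]1=[C:4](C#N)[N:8](c2ccc(Cl)cc2)[CH2:2][O:1]1`. C2-O1 forms, and no bond breaks outright. C5-O1 drops to a single bond, N8-C2 drops to a single bond, and C4-C5 rises to a double bond. Now look at the atoms around those bonds. In the reactant, C2 is a methylene carbon joined to N8, and N8 carries the formal plus charge and the chlorophenyl group. C4 carries the formal minus charge and the cyano group, and C5 holds a methyl group and O1. In the product both formal charges are gone, and a five-membered ring holds O1, C2, N8, C4 and C5.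

The step drawn here, read from left to right, is a ring closure of an acyl azomethine ylide to a 4-oxazoline.

Two questions are open. How high is the saddle point between these structures, and how far does that number differ from level to level? The saddle point and the minima on both sides were optimised at B3LYP-D3(BJ)/def2-SVP, and every other level here is a single point on those structures. Here the level is B3LYP-D3(BJ)/def2-SVP in the gas phase, energies are told in electronic energy and a barrier is measured from the reactant at its lowest located minimum, save where something else is named.

Take the shifts one level at a time, beginning with a new basis set under the same functional: with B3LYP-D3(BJ)/def2-SVP as the reference, B3LYP-D3(BJ)/6-31G(d)//B3LYP-D3(BJ)/def2-SVP moves the barrier, counted from the reactant at its lowest located minimum, by no more than 0.8 kcal/mol, in electronic energy in the gas phase: the two values count as about the same. Keep that basis set and exchange the functional, and the calculation finds this: with B3LYP-D3(BJ)/def2-SVP as the reference, M06-2X/6-31G(d)//B3LYP-D3(BJ)/def2-SVP moves the barrier, counted from the reactant at its lowest located minimum, by no more than 0.4 kcal/mol, in electronic energy in the gas phase: the two values count as about the same. Return to the original basis set with a third functional: with B3LYP-D3(BJ)/def2-SVP as the reference, ωB97X-D/def2-SVP//B3LYP-D3(BJ)/def2-SVP moves the barrier, counted from the reactant at its lowest located minimum, by no more than 0.3 kcal/mol, in electronic energy in the gas phase: the two values count as about the same. The last level brings a fourth functional and a basis set of its own: with B3LYP-D3(BJ)/def2-SVP as the reference, ωB97M-V/def2-TZVP//B3LYP-D3(BJ)/def2-SVP gives a barrier, counted from the reactant at its lowest located minimum, that is 1.3 kcal/mol lower, in electronic energy in the gas phase.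

Now the barriers themselves, in the same order of levels. The ring closure starts from a 6.0 kcal/mol barrier in electronic energy above the reactant at its lowest located minimum at B3LYP-D3(BJ)/def2-SVP in the gas phase. Next stands a 5.2 kcal/mol barrier in electronic energy above the reactant at its lowest located minimum at B3LYP-D3(BJ)/6-31G(d)//B3LYP-D3(BJ)/def2-SVP in the gas phase. The third entry is a 6.4 kcal/mol barrier in electronic energy above the reactant at its lowest located minimum at M06-2X/6-31G(d)//B3LYP-D3(BJ)/def2-SVP in the gas phase. After it comes a 5.7 kcal/mol barrier in electronic energy above the reactant at its lowest located minimum at ωB97X-D/def2-SVP//B3LYP-D3(BJ)/def2-SVP in the gas phase. The series closes with a 4.7 kcal/mol barrier in electronic energy above the reactant at its lowest located minimum at ωB97M-V/def2-TZVP//B3LYP-D3(BJ)/def2-SVP in the gas phase.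

What about the two ends of the step, the open reactant and the finished ring? The same walk through the levels begins with a reaction energy that comes to -8.6 kcal/mol in electronic energy between the reactant and the product, each at its lowest located minimum at B3LYP-D3(BJ)/def2-SVP in the gas phase. Next stands a reaction energy that comes to -9.2 kcal/mol in electronic energy between the reactant and the product, each at its lowest located minimum at B3LYP-D3(BJ)/6-31G(d)//B3LYP-D3(BJ)/def2-SVP in the gas phase. The third entry is a reaction energy that comes to -14.5 kcal/mol in electronic energy between the reactant and the product, each at its lowest located minimum at M06-2X/6-31G(d)//B3LYP-D3(BJ)/def2-SVP in the gas phase. After it comes a reaction energy that comes to -13.6 kcal/mol in electronic energy between the reactant and the product, each at its lowest located minimum at ωB97X-D/def2-SVP//B3LYP-D3(BJ)/def2-SVP in the gas phase. The series closes with a reaction energy that comes to -13.4 kcal/mol in electronic energy between the reactant and the product, each at its lowest located minimum at ωB97M-V/def2-TZVP//B3LYP-D3(BJ)/def2-SVP in the gas phase.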